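In the ether `[CH2:11]=[CH:2][CH2:8][O:1][c:9]1[cH:3][cH:7][cH:5]c(C(=O)CC)c1`, O1 joins the ring carbon C9 to an allyl chain that runs from the methylene C8 through C2 to the terminal methylene C11. C3 is the ring carbon next to C9 and carries a hydrogen. The propanoyl group stands on the ring two atoms away from C9, next to C5. The step as drawn is `CCC(=O)c1c[c:9]([O:1][CH2:8][CH:2]=[CH2:11])[cH:3][cH:7][cH:5]1>>CCC(=O)C1=C[C:9](=[O:1])[C@@H:3]([CH2:11][CH:2]=[CH2:8])[CH:7]=[CH:5]1`. C3-C11 forms and O1-C8 breaks, and the chain ends up attached to C3 through C11, with C3 keeping its hydrogen. In the drawn product C9 and O1 make up a carbonyl group, C2 and C8 make up the terminal double bond of the chain, C2-C11 has dropped to a single bond, and C7-C5 stands as a double bond in the ring. The step drawn here, read from left to right, is a Claisen-type [3,3]-sigmatropic rearrangement of an allyl vinyl or allyl aryl ether, sulfide or amine.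

The forecaster reasoned that the main cost would be the loss of aromatic character in the ring. It thought that the bond from oxygen to the allyl chain would be fairly strong, probably mistakenly, since in an allyl aryl ether this is a weak C-O bond. It argued that a boat transition state would demand somewhat more than a chair. The propanoyl group should do little to help the new carbon-carbon bond form. The forecaster concluded that these costs would set the height of the barrier. The forecaster expected conjugation with the ring and the propanoyl group to stiffen the bond at oxygen, a mistaken premise, since that group is meta to O1 and cannot conjugate with the oxygen. It reasoned that C3-C11 would begin to change first and that O1-C8 would trail it. The forecaster pictured one stage with no intermediate, and it judged that the transition state would lie roughly midway between the two structures.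

For the energies that come next, barriers are counted from the minimum at the reactant end of the path; unless something else is named they are given in electronic energy, in the gas phase, at B3LYP-D3(BJ)/def2-SVP. The transition state computed for this step is a boat. Throughout, the bond orders are of Wiberg's kind, in the IAO basis. For C3-C11 and O1-C8, the calculation records that 3% into the stretch of the path in which the bonds change, the electronic energy at B3LYP-D3(BJ)/def2-SVP in the gas phase stands at 15.8 kcal/mol above the minimum at the reactant end of the path; C3-C11 is 2.69 Å long (bond order 0.03), O1-C8 is 1.53 Å long (0.86).

Where does the transition state lie? The transition state comes at 56% of the stretch of the path in which the bonds change. As for its position, the blind forecast that the transition state would be central holds: judged by how far the bond changes have come at the transition state, 56% on average (under 40% early, over 60% late), the transition state is central; the per cent of the stretch says where it lies on the way, which is another measure.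

Do C3-C11 and O1-C8 change together or one after the other? The blind forecast that C3-C11 would change before O1-C8 along the path does not hold: along the path C3-C11 lags behind O1-C8. In the calculation, O1-C8 is half changed at 37% of the stretch of the path in which the bonds change, and C3-C11 is half changed at 65% of that stretch.

How high is the climb? The calculation gives a barrier in electronic energy above the minimum at the reactant end of the path at ωB97M-V/def2-TZVP//B3LYP-D3(BJ)/def2-SVP in the gas phase that comes to 44.7 kcal/mol. Beside it stands a barrier in electronic energy above the minimum at the reactant end of the path at B3LYP-D3(BJ)/def2-SVP in the gas phase that comes to 37.8 kcal/mol. The blind forecast of 34.0 kcal/mol for the barrier in electronic energy above the minimum at the reactant end of the path at B3LYP-D3(BJ)/def2-SVP in the gas phase was 3.8 kcal/mol too low. The blind forecast that the path would run in one stage holds: the path runs in one stage.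

Returning to C3-C11 and O1-C8, 99% into the stretch of the path in which the bonds change, the electronic energy at B3LYP-D3(BJ)/def2-SVP in the gas phase stands at 24.0 kcal/mol above the minimum at the reactant end of the path; C3-C11 is 1.67 Å long (bond order 0.86), O1-C8 is 2.56 Å long (0.03). At 99% of that stretch the path is not yet at its end: the energy there lies 11.2 kcal/mol above the minimum at the product end of the path. The step carries a reaction energy of 12.8 kcal/mol in electronic energy between the minima at the two ends of the path at B3LYP-D3(BJ)/def2-SVP in the gas phase.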